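`Clc1ccccc1[C:4]#[N+:8][O-:5].C[C:7]#[CH:3]>>C[c:7]1[o:5][n:8][c:4](-c2ccccc2Cl)[cH:3]1` is the methyl member, and `Clc1ccccc1[C:4]#[N+:8][O-:5].FC(F)(F)[C:7]#[CH:3]>>FC(F)(F)[c:7]1[o:5][n:8][c:4](-c2ccccc2Cl)[cH:3]1` is the trifluoromethyl member. As drawn, from left to right, either reaction is a 1,3-dipolar cycloaddition of a nitrile oxide to an alkyne.

The single change between the two structures is the group on C7: a methyl group in the methyl member, a trifluoromethyl group in the trifluoromethyl member. One reactant is common to both members, a nitrile oxide in which C4 is triple-bonded to N8. N8 carries a formal positive charge and is bonded to O5, which carries a formal negative charge. C4 also bears a benzene ring with a chlorine atom on the ring carbon next to the point of attachment. The other reactant in each member is a terminal alkyne with the triple bond C3-C7: C3 carries a hydrogen atom, and C7 carries the varied group. In both members, two bonds form, C4-C3 and O5-C7, and no bond breaks as drawn. C4-N8 drops to a double bond, and C3-C7 drops to a double bond. The varied group sits directly on a reacting atom: C7 is the alkyne carbon that takes the new bond to O5. Each product is an isoxazole, a five-membered ring of O5, N8, C4, C3 and C7. In this ring, C4 bears the chlorinated benzene ring, C3 bears its hydrogen atom, and C7, bonded to O5, bears the methyl group in the methyl member and the trifluoromethyl group in the trifluoromethyl member.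

A gap is called only where it is larger than 1.0 kcal/mol; each structure is optimised at B3LYP-D3(BJ)/def2-SVP, and the harmonic frequencies are computed on it at the same level; either member's barrier starts from the separated molecules; every barrier below is computed at B3LYP-D3(BJ)/def2-SVP in the gas phase; 298.15 K and 1 atm, ideal gas, are the conditions of the free energies; from two separated molecules a barrier in free energy also counts the free motion that is lost when the two move as one at the saddle point, which the electronic energy leaves out. In electronic energy, the methyl member has a barrier of 11.1 kcal/mol and the trifluoromethyl member one of 9.4 kcal/mol; between the two lies a gap of 1.7 kcal/mol, the trifluoromethyl member being the lower. The methyl member comes to a barrier of 22.7 kcal/mol in free energy, the trifluoromethyl member to one of 21.3 kcal/mol: the two lie 1.4 kcal/mol apart, and the trifluoromethyl member has the lower barrier. Going from electronic energy to free energy, the barrier of the methyl member moves by +11.6 kcal/mol, that of the trifluoromethyl member by +11.9 kcal/mol; the gap between the two, counted as the trifluoromethyl member's barrier less the methyl member's, changes from -1.7 kcal/mol to -1.4 kcal/mol, by 0.3 kcal/mol. Across 244 counted pairs of 171 reactions in this class, the same change of the kind of energy moves a barrier by 12.2 kcal/mol in the median and a pair's gap by 0.6 kcal/mol, sizes without sign; eight of ten gaps move by 1.3 kcal/mol or less; of the 130 pairs whose gap is called in electronic energy, the order in free energy is the same in 106, the reverse in 1 and too close to call in 23; the class's count takes in this pair too. For a further pair of this class, the gap in electronic energy carries over to free energy as it is, within 1.3 kcal/mol in eight cases of ten; a barrier by itself moves by 12.2 kcal/mol in the median, at least twice as far as a gap (0.6 kcal/mol); the 1.3 kcal/mol comes from the spread of the gaps' moves and says nothing of the error of the harmonic treatment. This pair's gap moves by 0.3 kcal/mol, within the allowance of 1.3 kcal/mol; and the order stands: the lower barrier is the trifluoromethyl member's in electronic energy and in free energy.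

How often such an estimate holds was counted on some computed cases of the class; for further cases it may hold less often.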